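Which bonds do you have to make and break? Take the reaction as drawn, with its atom labels: `O=C(C(F)(F)F)[C:4]#[N+:5][S-:7].CO[C@H](C)[CH:6]=[O:9]>>CO[C@H](C)[C@H:6]1[C:4](C(=O)C(F)(F)F)=[N:5][S:7][O:9]1`. The step drawn here, read from left to right, is a 1,3-dipolar cycloaddition of a nitrile sulfide to a carbonyl group. This way round is one of two ways in which these two partners could add; calculation alone does not settle which way such partners take in an experiment.

Two new bonds appear on the product side: C4-C6 forms between the two carbon ends, and S7-O9 forms between sulfur and oxygen. And what is gone? No pair of bonded atoms comes apart in the drawing. What you lose are parts of multiple bonds: C4-N5 is triple on the left and double on the right, and C6-O9 drops to a single bond.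

Now, what are the molecules? On the left, `O=C([C:4]#[N+:5][S-:7])C(F)(F)F` is an open chain of C4, N5 and S7, with a formal plus charge on N5 and a formal minus charge on S7. The partner, `CO[C@H](C)[CH:6]=[O:9]`, is an aldehyde, with O9 doubly bonded to C6. On the right, `CO[C@H](C)[C@@H:6]1[O:9][S:7][N:5]=[C:4]1C(=O)C(F)(F)F` is a neutral molecule built on a ring of five atoms, which runs from C4 through N5, S7, O9 and C6 and back to C4.

What sits at the reacting atoms? C4 carries a trifluoroacetyl group, attached through its carbonyl carbon. C6 carries a hydrogen and a stereocentre bearing a methoxy group, a methyl group and a hydrogen. In the product C6 is a stereocentre too, drawn with one definite configuration. S7 ends up with two neighbours, N5 and O9, and O9 sits between S7 and C6.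

Electronic energies in the gas phase are used throughout; the two levels differ in how the energy is computed, not in the structures: the geometries are those of B3LYP-D3(BJ)/def2-SVP; each reaction energy is taken between the separate, relaxed molecules of the two sides. For this step the calculation gives a reaction energy of -25.2 kcal/mol at B3LYP-D3(BJ)/def2-SVP and of -37.8 kcal/mol at ωB97M-V/def2-TZVP: the reaction energy shifts by -12.6 kcal/mol. Within the class, over 63 counted steps, the median shift is -8.3 kcal/mol, with eight of ten between -10.0 kcal/mol and -6.9 kcal/mol; this step is not among those counted; it lies under that span. Given a further step of the class, the estimate of the reaction energy at ωB97M-V/def2-TZVP is the value at B3LYP-D3(BJ)/def2-SVP less 8.3 kcal/mol, usually to within 1.7 kcal/mol, that span's farthest reach from its median; the margin tells how well the one level can stand in for the other in this class, not how accurate either is. On this step: -25.2 kcal/mol less 8.3 kcal/mol gives -33.5 kcal/mol, against -37.8 kcal/mol at ωB97M-V/def2-TZVP, a gap of 4.3 kcal/mol, outside the margin.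

How often such an estimate holds was counted on some computed cases of the class; for further cases it may hold less often.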